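Which bonds change in `N[c:8]1[n:5]o[cH:9][cH:1]1>>N[C:8]1=[CH:1][CH:9]2O[N:5]12`, and where does the barrier of that step stand among its like?

What changes in this step is this: a carbon-nitrogen bond forms, an aromatic carbon-carbon bond becomes a double bond, an aromatic carbon-carbon bond becomes a single bond, an aromatic carbon-nitrogen bond becomes a single bond, an aromatic carbon-oxygen bond becomes a single bond and an aromatic nitrogen-oxygen bond becomes a single bond; the class of this step holds steps that start from one molecule, taken from two public data sets and computed anew, that share one pattern of such changes with it. Membership goes by the changing bonds and by which of them share an atom, not by what else the molecule bears; the largest member has 10 non-hydrogen atoms.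

Take the bonds by their labels. C9-N5 is the one bond to be made, and no bond has to be broken outright. C9-C1 drops to a single bond, C8-N5 drops to a single bond, and C8-C1 rises to a double bond.

The reactant is a five-membered aromatic ring that carries an amino group. Going round it, the atoms are C8, N5, the ring oxygen, C9 and C1, and C1 closes the ring back to C8. The amino group stands on C8, the one ring carbon that bears no hydrogen. N5 bears no hydrogen either, while C9 and C1 bear one each. N5 and C9 are the two neighbours of the oxygen, so the new bond joins two atoms already linked through it.

The product has two fused rings that share the new C9-N5 bond: a three-membered ring of C9, the oxygen and N5, and a four-membered ring of C9, N5, C8 and C1. N5 now bears C8, C9 and the oxygen. C9 bears its hydrogen, C1, the oxygen and N5, and C8 bears the amino group and N5 beside its double bond to C1, which bears one hydrogen.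

Both barriers are electronic energies in the gas phase, counted from the minimum at the reactant end of the path, on geometries from B3LYP-D3(BJ)/def2-SVP. This step's barrier is 93.2 kcal/mol at B3LYP/def2-SVP and 93.7 kcal/mol at B3LYP-D3(BJ)/def2-SVP: it moves by +0.5 kcal/mol. For that change the class's median is +0.4 kcal/mol over 33 steps computed alike; eight of ten lie between 0.0 kcal/mol and +0.7 kcal/mol; this step lies inside that span. In the median the class hardly moves, by +0.4 kcal/mol: what matters is the allowance; for a next step computed alike expect the barrier at B3LYP-D3(BJ)/def2-SVP within 0.4 kcal/mol of its barrier at B3LYP/def2-SVP plus the class's median: in the class itself that held for eight of ten or more of the steps. Left as it stands, this step's 93.2 kcal/mol at B3LYP/def2-SVP lies 0.5 kcal/mol from its barrier at B3LYP-D3(BJ)/def2-SVP; once the median is added the distance is 0.1 kcal/mol (the sum: 93.6 kcal/mol): within the allowance. This step belongs to the 33 steps counted.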